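On seeing `C[Si](C)(C)[C:9]1=[CH:1][CH2:7][C:8](=O)[O:3][C@@H:6]1C>>C[Si](C)(C)/[C:9](=[CH:6]\C)[CH:1]=[CH2:7].O=[C:8]=[O:3]`, the forecaster thought that this ring would shed carbon dioxide and leave a diene. The step drawn here, read from left to right, is a retro-hetero-Diels-Alder loss of carbon dioxide from a 3,6-dihydro-2-pyranone to a diene.

Read the drawing with me before anything else. You are looking at a six-membered ring with one oxygen in it. Walk round it: C9, C1, C7, C8, O3, C6, and back to C9. C9 carries the trimethylsilyl group, C6 carries a methyl group, and C8 carries the carbonyl oxygen. Which bonds have to go? C7-C8 breaks and C6-O3 breaks. What becomes of the rest? C7-C1 rises to a double bond, C9-C6 rises to a double bond, O3-C8 rises to a double bond, and C1-C9 drops to a single bond.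

What would somebody make of that with no computer at hand? The forecaster reasoned that C6-O3 would be the weaker and more polarised of the two breaking bonds. It thought the methyl group on C6 would stabilise any positive or radical character developing there. It judged C7-C8 to be an ordinary carbon-carbon single bond that should lag. From those two characters it expected a definite length for each bond at the transition state. The forecaster thought the trimethylsilyl group would do little to the breaking bonds. It expected that group to lower the barrier only slightly. It assumed the enthalpy change would be close to neutral. It concluded that the transition state should be central on the path, neither clearly like the reactant nor clearly like the products.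

Now to the calculation, one bond at a time. How far does the carbon-carbon bond stretch? The path opens with C7-C8 at 1.52 Å at the reactant end of the path and reaches C7-C8 at 1.78 Å at the transition state. The forecast of 2.32 Å for C7-C8 came out 0.54 Å too long.

And the carbon-oxygen bond? Here the path opens with C6-O3 at 1.45 Å at the reactant end of the path and reaches C6-O3 at 2.24 Å at the transition state. As for this second length, the forecast of 2.12 Å for C6-O3 came out 0.12 Å too short, which counts as a hit.

Is that structure a saddle point? The optimised geometry has a single imaginary frequency of 456i cm-1. What does that motion do to the two bonds? Of the stretching of the two breaking bonds in the imaginary mode, C7-C8 makes up 69%, and of the stretching of the two breaking bonds in the imaginary mode, C6-O3 makes up 31%.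

Next comes the question of how far each bond has changed. Here bond orders are Wiberg bond orders in the IAO basis and charges are IAO charges, at B3LYP-D3(BJ)/def2-SVP. The saddle point has C7-C8 with a bond order of 0.60 at the transition state and C6-O3 with a bond order of 0.23. What of the bonds that gain order? There you find C7-C1 with a bond order of 1.31, C9-C6 with a bond order of 1.45 and O3-C8 with a bond order of 1.52. Beside them stands C1-C9 with a bond order of 1.41.

Turn those orders into progress and you can read the sequence. C7-C8 stands at 38% of its change in bond order, and C6-O3 stands at 74% of its change in bond order. Along the path C6-O3 changes before C7-C8, and the path has a single stage. On average the two breaking bonds stand at 56% of their change in bond order at the transition state. On the position along the path, the blind forecast that the transition state would be central holds: the transition state is central.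

What about the charges on the two atoms that leave in carbon dioxide? You can follow O3 with -0.34 e on O3 at the reactant end of the path, then -0.46 e on O3 at the transition state. For C8 the pair is 0.52 e on C8 at the reactant end of the path and 0.54 e on C8 at the transition state.

That leaves the energy. Energies are given in enthalpy at ωB97M-V/def2-TZVP//B3LYP-D3(BJ)/def2-SVP in the gas phase, unless something else is named, and a barrier is counted from the minimum at the reactant end of the path. For the whole step, the calculation arrives at a reaction energy in enthalpy between the minima at the two ends of the path at ωB97M-V/def2-TZVP//B3LYP-D3(BJ)/def2-SVP in the gas phase that comes to 2.7 kcal/mol.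

What does a surrounding medium do? Going from the gas phase to a conductor-like polarizable continuum model of acetonitrile at B3LYP-D3(BJ)/def2-SVP, in electronic energy, lowers the barrier, counted from the reactant at its lowest located minimum, by 2.3 kcal/mol. Now the second medium. Going from the gas phase to a conductor-like polarizable continuum model of toluene at B3LYP-D3(BJ)/def2-SVP, in electronic energy, lowers the barrier, counted from the reactant at its lowest located minimum, by 1.2 kcal/mol.

How high is the barrier itself, and how does it depend on the method? Keeping the structures of the saddle point and of the minima on both sides as B3LYP-D3(BJ)/def2-SVP gave them, the barrier in enthalpy above the minimum at the reactant end of the path in the gas phase is 33.2 kcal/mol at B3LYP-D3(BJ)/def2-SVP, 39.5 kcal/mol at M06-2X/6-311+G(d,p), 36.9 kcal/mol at ωB97X-D/6-311+G(d,p), 40.8 kcal/mol at ωB97X-D/def2-SVP and 39.2 kcal/mol at ωB97M-V/def2-TZVP. The blind forecast of 42.0 kcal/mol for the barrier in enthalpy above the minimum at the reactant end of the path at ωB97M-V/def2-TZVP//B3LYP-D3(BJ)/def2-SVP in the gas phase came out 2.8 kcal/mol too high.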